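`CS/[CH:2]=[CH:7]/[CH:6]=[CH2:8].C/[CH:4]=[CH:3]/C=O`

Two bonds have to be made, C8-C3 and C2-C4, and you can read them straight off the reaction as drawn: `CS/[CH:2]=[CH:7]/[CH:6]=[CH2:8].C/[CH:4]=[CH:3]/C=O>>CS[C@H:2]1[CH:7]=[CH:6][CH2:8][C@@H:3](C=O)[C@@H:4]1C`. What happens to the rest of the skeleton? C8-C6 drops to a single bond. C7-C2 drops to a single bond. C3-C4 drops to a single bond. C6-C7 rises to a double bond. Walk round the atoms C2, C7, C6, C8, C3 and C4 and you are back at the start: the product holds a ring of six carbons. It carries the sulfur group on C2, the formyl group on C3 and the methyl group on C4. The step drawn here, read from left to right, is a Diels-Alder reaction. The transition state on this path is endo, with the formyl group s-cis to the reacting C3-C4 double bond.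

Now to our subject: what is "the barrier" of this step? You are about to meet one saddle point and several numbers for it, and each is correct once you say what it counts. So ask three things. How high is the climb? From which point is it counted? How does the number move when the same structures go to other levels of theory?

Every number needs a reference. Let us fix the setting, unless another is named: electronic energy, ωB97M-V/def2-TZVP//B3LYP-D3(BJ)/def2-SVP, the gas phase, with a barrier measured from the separated molecules. The calculation gives an 18.6 kcal/mol barrier in electronic energy above the separated molecules at ωB97M-V/def2-TZVP//B3LYP-D3(BJ)/def2-SVP in the gas phase.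

Now change the zero. Take the minimum at the reactant end of the path, where the two partners sit together: the same saddle point carries a 22.4 kcal/mol barrier in electronic energy above the complex of the two partners at ωB97M-V/def2-TZVP//B3LYP-D3(BJ)/def2-SVP in the gas phase. How far apart do the two zeros lie? Counted from the complex of the two partners the barrier in electronic energy at B3LYP-D3(BJ)/def2-SVP in the gas phase is 6.7 kcal/mol higher than counted from the separated molecules. One caution: in a basis of this size each partner borrows the other's basis functions once the two are close, which lowers the complex and the transition state by a few kcal/mol against the separated molecules (basis-set superposition).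

Next, hold the structures still and change only the level. What do you get? One set of structures, the saddle point and the minima on both sides as optimised at B3LYP-D3(BJ)/def2-SVP, gives a barrier in electronic energy above the separated molecules in the gas phase of 11.6 kcal/mol at B3LYP-D3(BJ)/def2-SVP, 11.8 kcal/mol at B3LYP-D3(BJ)/6-31G(d), 17.2 kcal/mol at B3LYP-D3(BJ)/def2-TZVP, 17.6 kcal/mol at M06-2X/def2-TZVP and 18.6 kcal/mol at ωB97M-V/def2-TZVP. Take each against the level of the geometry. With the small basis, from B3LYP-D3(BJ)/def2-SVP to B3LYP-D3(BJ)/6-31G(d)//B3LYP-D3(BJ)/def2-SVP the barrier, counted from the separated molecules, moves by 0.2 kcal/mol: the two values count as about the same; both barriers are in electronic energy in the gas phase. With the same functional in the large basis, from B3LYP-D3(BJ)/def2-SVP to B3LYP-D3(BJ)/def2-TZVP//B3LYP-D3(BJ)/def2-SVP the barrier, counted from the separated molecules, rises by 5.6 kcal/mol; both barriers are in electronic energy in the gas phase. With the other functional, from B3LYP-D3(BJ)/def2-SVP to M06-2X/def2-TZVP//B3LYP-D3(BJ)/def2-SVP the barrier, counted from the separated molecules, rises by 6.0 kcal/mol; both barriers are in electronic energy in the gas phase.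

Where does the step lead?

The calculation reports a -29.1 kcal/mol reaction energy in electronic energy between the minima at the two ends of the path at B3LYP-D3(BJ)/def2-SVP in the gas phase. It also reports a -33.6 kcal/mol reaction energy in electronic energy between the minima at the two ends of the path at ωB97M-V/def2-TZVP//B3LYP-D3(BJ)/def2-SVP in the gas phase.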